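Student: When somebody quotes "the barrier" for this cycloaddition, which number do they mean?

Tutor: Let us look at the molecules before any number. The diene `CO[C:7]1=[CH:8]C[CH:5]=[CH:9]1` is a ring of five carbon atoms, and its methoxy group sits on C7, an inner carbon of the diene, next to the terminus C8. The other terminus, C5, is joined to C9 and carries only hydrogen. The partner `[CH:2]#[C:1]C#N` is an alkyne with its cyano group on C1 and a hydrogen on C2. In the step, written out as `CO[C:7]1=[CH:8]C[CH:5]=[CH:9]1.N#C[C:1]#[CH:2]>>CO[C:7]1=[CH:9][C@H:5]2C[C@@H:8]1[CH:2]=[C:1]2C#N`, C8-C2 forms and C5-C1 forms. The reacting atoms make a ring of six atoms at the saddle point, and the product `COC1=C[C@H]2C[C@@H]1C=C2C#N` is bicyclic.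

A forecaster who saw only these structures reasoned that the methoxy group would push electron density into the diene, while the cyano group would make the alkyne carbons electrophilic. It thought that the ring already keeps the diene in the shape needed for reaction, so that no conformational price would be paid. The forecaster judged an alkyne to be somewhat less reactive than the matching alkene, but it expected the complementary pairing to outweigh this. For the reaction energy, the forecaster argued that trading two pi bonds for two sigma bonds should release much energy, and that the bicyclic diene product would take some of it back.

Now the convention: unless something else is named, an energy here is an electronic energy at ωB97M-V/def2-TZVP on geometries from B3LYP-D3(BJ)/def2-SVP in the gas phase, and a barrier is counted from the separated molecules. With that fixed, the calculation gives a 16.3 kcal/mol barrier in electronic energy above the separated molecules at ωB97M-V/def2-TZVP//B3LYP-D3(BJ)/def2-SVP in the gas phase. On the height of the climb, the blind forecast of 13.0 kcal/mol for the barrier in electronic energy above the separated molecules at ωB97M-V/def2-TZVP//B3LYP-D3(BJ)/def2-SVP in the gas phase lies 3.3 kcal/mol under the calculated value. The product side comes out with a reaction energy of -41.2 kcal/mol in electronic energy between the separate, relaxed molecules of the two sides at ωB97M-V/def2-TZVP//B3LYP-D3(BJ)/def2-SVP in the gas phase. The blind forecast of -40.0 kcal/mol for the reaction energy in electronic energy between the separate, relaxed molecules of the two sides at ωB97M-V/def2-TZVP//B3LYP-D3(BJ)/def2-SVP in the gas phase lies 1.2 kcal/mol over the calculated value and counts as a hit.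

The next question is the starting point of the count. The two partners can form a complex on the way to the saddle point, and from that zero the same saddle point has a 16.9 kcal/mol barrier in electronic energy above the complex of the two partners at ωB97M-V/def2-TZVP//B3LYP-D3(BJ)/def2-SVP in the gas phase. At the level of the geometries, counted from the complex of the two partners the barrier in electronic energy at B3LYP-D3(BJ)/def2-SVP in the gas phase is 2.2 kcal/mol higher than counted from the separated molecules. Keep basis-set superposition in mind: with a double-zeta basis, partners that sit close use each other's basis functions, so the complex and the saddle point both come out a few kcal/mol too low relative to the separated molecules.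

Then comes the level of theory on unchanged geometries: keeping the structures of the saddle point and of the minima on both sides as B3LYP-D3(BJ)/def2-SVP gave them, the barrier in electronic energy above the separated molecules in the gas phase is 9.2 kcal/mol at B3LYP-D3(BJ)/def2-SVP, 12.9 kcal/mol at M06-2X/6-31G(d), 9.0 kcal/mol at PBE0-D3(BJ)/def2-TZVP and 16.3 kcal/mol at ωB97M-V/def2-TZVP. Taken one at a time, set against B3LYP-D3(BJ)/def2-SVP, M06-2X/6-31G(d)//B3LYP-D3(BJ)/def2-SVP raises the barrier, counted from the separated molecules, by 3.7 kcal/mol, both in electronic energy in the gas phase. For the other functional, set against B3LYP-D3(BJ)/def2-SVP, PBE0-D3(BJ)/def2-TZVP//B3LYP-D3(BJ)/def2-SVP moves the barrier, counted from the separated molecules, by 0.2 kcal/mol, which counts as about the same, both in electronic energy in the gas phase.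

What remains is the medium. For acetonitrile, going from the gas phase to the SMD (solvation model based on density) continuum model of acetonitrile at B3LYP-D3(BJ)/def2-SVP, in electronic energy, lowers the barrier, counted from the separated molecules, by 2.5 kcal/mol. For toluene, going from the gas phase to the SMD (solvation model based on density) continuum model of toluene at B3LYP-D3(BJ)/def2-SVP, in electronic energy, moves the barrier, counted from the separated molecules, by 1.0 kcal/mol, which counts as about the same.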